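`COC(=O)[C:4]1=[CH:3]C[CH:1]=[CH:9]1.C[CH:8]=[O:7]>>COC(=O)[C:4]1=[CH:9][C@@H:1]2C[C@H:3]1[O:7][C@H:8]2C`

`COC(=O)[C:4]1=[CH:3]C[CH:1]=[CH:9]1.FC(F)(F)[CH:8]=[O:7]>>COC(=O)[C:4]1=[CH:9][C@H:1]2C[C@@H:3]1[O:7][C@@H:8]2C(F)(F)F`

The two reactions drawn here belong to one class: read from left to right, each is a hetero-Diels-Alder reaction of a diene with a heterodienophile.

The single change between the two structures is the group on C8: a methyl group in the methyl member, a trifluoromethyl group in the trifluoromethyl member. C8 is itself a reacting atom, the carbonyl carbon of the aldehyde partner, so the group stands on an atom that gains a bond. That partner is acetaldehyde in the methyl member and trifluoroacetaldehyde in the trifluoromethyl member; C8 carries one hydrogen besides the group and is double-bonded to O7.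

The diene is the same molecule in both members: a cyclopentadiene with a methyl ester group on C4. Its two double bonds are C4-C3 and C1-C9, and C9-C4 is the single bond between them. C3 and C1, the ends of the diene, are linked through the ring methylene carbon.

In both members, two bonds form, C1-C8 and C3-O7, and no bond breaks as drawn. C8-O7 drops to a single bond, C4-C3 drops to a single bond, C1-C9 drops to a single bond, and C9-C4 rises to a double bond.

Each product is a bicycle with bridgeheads C1 and C3. One bridge is the methylene carbon, a second is the C9 and C4 pair, which bears the ester group, and the third is the C8 and O7 pair, which bears the methyl or trifluoromethyl group. C1, C9, C4, C3, O7 and C8 make up a six-membered ring that holds the oxygen.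

Either member's barrier starts from the separated molecules; the energies in both media rest on the geometries optimised in the gas phase; the numbers compared are electronic energies at B3LYP-D3(BJ)/def2-SVP; at 1.0 kcal/mol or less a gap counts as too close to call. The members are compared by their exo transition states, and the endo ones are left out.

The methyl member comes to a barrier of 18.5 kcal/mol in the gas phase, the trifluoromethyl member to one of 8.2 kcal/mol; the trifluoromethyl member's is the lower by 10.3 kcal/mol.

In a conductor-like polarizable continuum model of acetonitrile the barrier is 19.9 kcal/mol for the methyl member and 8.4 kcal/mol for the trifluoromethyl member: the trifluoromethyl member has the lower one, by 11.5 kcal/mol.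

Set against the gas phase, the conductor-like model of acetonitrile moves the methyl member's barrier by +1.4 kcal/mol and the trifluoromethyl member's by +0.2 kcal/mol; the gap between the two, counted as the trifluoromethyl member's barrier less the methyl member's, changes from -10.3 kcal/mol to -11.5 kcal/mol, by 1.2 kcal/mol.

For the 501 pairs counted in this class, which 513 reactions make up, barriers move by 0.9 kcal/mol in the median, gaps by 0.6 kcal/mol, each taken without its sign; in eight of ten pairs the gap moves by 1.3 kcal/mol at most; of the 350 pairs whose gap is called in the gas phase, the order is kept in the conductor-like model of acetonitrile by 322, turned round by none and too close to call for 28; the count holds this pair too.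

For a further pair of this class, the gap in the conductor-like model of acetonitrile is usually found within 1.3 kcal/mol of the gap in the gas phase; against a gap's 0.6 kcal/mol, a barrier's own median move is 0.9 kcal/mol: more, but not twice as much; none of these numbers says how accurate the continuum model is.

For this pair the gap's move is 1.2 kcal/mol: within the 1.3 kcal/mol of eight in ten; the trifluoromethyl member has the lower barrier in the gas phase and in the conductor-like model of acetonitrile alike: the order holds.

How often such an estimate holds was counted on some computed cases of the class; for further cases it may hold less often.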